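In `CS[C:9](=[S:5])[O:2][CH2:8][CH2:4]c1ccco1>>CS[C:9]([SH:5])=[O:2].c1coc([CH:4]=[CH2:8])c1`, H4-S5 forms, H4-C4 breaks and C8-O2 breaks. As drawn, from left to right, this step is a Chugaev elimination. The reactant `CS[C:9](=[S:5])[O:2][CH2:8][CH2:4]c1ccco1` is a xanthate ester. Its C9 is bonded to a sulfur that carries a methyl group, to S5 by a double bond, and to O2. O2 in turn carries a chain of two methylene carbons, C8 and then C4. C4 is attached to the furan ring at the ring carbon next to the ring oxygen, and H4 is one of the two hydrogens on C4. H4 passes from C4 to S5, and the reacting atoms H4, S5, C9, O2, C8 and C4 form a ring of six atoms at the transition state. C9-S5 drops to a single bond, and O2-C9 rises to a double bond. One product is `CS[C:9](=[O:2])[SH:5]`, in which C9 bears the carbonyl oxygen O2, the thiol sulfur S5 and the sulfur with the methyl group. C4-C8 rises to a double bond. The other product is `[CH2:8]=[CH:4]c1ccco1`, a furan with a vinyl group made up of C4 and C8. The geometries come from B3LYP-D3(BJ)/def2-SVP and stay the same at both levels; electronic energies in the gas phase are used throughout; reaction energies are differences between the separate, relaxed molecules of the two sides. For this step the calculation gives a reaction energy of 4.8 kcal/mol at B3LYP/def2-SVP and of 10.3 kcal/mol at B3LYP-D3(BJ)/def2-SVP: a shift of +5.5 kcal/mol. Over 148 counted steps of this class, the shift has a median of +7.6 kcal/mol, eight of ten from +5.4 kcal/mol to +10.0 kcal/mol; this step is among those counted and lies inside that span. As to a further step of the class, its reaction energy at B3LYP/def2-SVP plus 7.6 kcal/mol stands for the one at B3LYP-D3(BJ)/def2-SVP, usually to within 2.4 kcal/mol (how far the span above reaches from its median); that margin is on the change of level alone. Worked on this step, 4.8 kcal/mol plus 7.6 kcal/mol makes 12.4 kcal/mol; the calculation at B3LYP-D3(BJ)/def2-SVP has 10.3 kcal/mol, 2.1 kcal/mol away, inside the margin.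

How often such an estimate holds was counted on some computed cases of the class; for further cases it may hold less often.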